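Let us put one question on the board: how high is the barrier for this pair of molecules? Here is the step as drawn: `[C@H]1(O)[C@H](O)[C@@H](O)[C@@H](O[C@@H]1CO)O[C@@H]1OC=C(C(OC)=O)[C@H]2CC=C([C@@]([O-:2])(OC)[NH+:7]3CCCC3)[C@H]21.c1cc[c:8](=[O:3])[nH:5]c1>>C1CC[N:7](C1)[C@@]([OH:2])(C1[C@@H]2[C@H](CC=1)C(=CO[C@H]2O[C@H]1[C@H](O)[C@@H](O)[C@@H]([C@@H](CO)O1)O)C(=O)OC)OC.c1[c:8]([n:5]ccc1)[OH:3]`. As drawn, the step is a proton relay by way of 2-pyridone which converts a zwitterionic tetrahedral adduct into the neutral form.

We begin with what the drawing gives us. In the substrate, N7 is the nitrogen of a five-membered ring; it carries H7 and a formal positive charge. O2 carries a formal negative charge. N7 and O2 sit on one carbon, which also bears a methoxy group. In the pyridone, N5 carries H5, and its neighbour C8 bears O3. In the products, the former H5 sits on O2 and the former H7 sits on O3, and both nitrogens are neutral.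

Now we count the changes. Two bonds form: O2-H5 and H7-O3. Two bonds break: N7-H7 and N5-H5. As drawn, O3-C8 falls to a single bond. So we have two protons to look at, and two questions to ask. How far has each of the four bonds changed at the transition state? Are the two protons equally far across?

A word on our measure: GFN2-xTB supplied the Wiberg bond orders.

We take H5 and its two partners. The reactants have N5-H5 of length 1.05 Å at the path's reactant end. The saddle point has an N5-H5 separation of 1.35 Å at the transition state and an O2-H5 distance of 1.14 Å in the transition state. We also note an N5-H5 bond order of 0.35 and an O2-H5 bond order of 0.51. The products have an O2-H5 separation of 1.00 Å in the path's last minimum.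

Now we turn to H7. The reactants have N7-H7 of length 1.04 Å at the path's start. The saddle point has N7-H7 measuring 1.10 Å in the transition structure and an H7-O3 distance of 1.51 Å in the transition structure. Beside these we write an N7-H7 bond order of 0.70 and an H7-O3 bond order of 0.18. The products have H7-O3 at 1.00 Å in the path's last minimum.

What about the carbon-oxygen bond of the pyridone? The saddle point has an O3-C8 bond order of 1.38 at the saddle point.

Now for the energies: counting starts at the starting minimum, in gas-phase electronic energy, where nothing else is named; at the reactant end the molecules lie together as one complex. The neural network potential OrbMol v2 produced energies and coordinates. So how high is it? The calculation returns a barrier of 4.6 kcal/mol. And where does the step finish? We write down a reaction energy of -1.3 kcal/mol from start to end of the path, where the products remain together as one complex. The path started from one initial conformer. The potential mimics ωB97M-V in def2-TZVPD. A fit to DFT on similar steps lowered the energy of the saddle point by three tenths of a kcal/mol.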